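`[H]/[N:6]=[C:3](/[C:5](O)=[N:7]/O)[NH:4]C`

On C3 of the reactant, as drawn in `[H]/[N:6]=[C:3](/[C:5](O)=[N:7]/O)[NH:4]C>>C[NH:4][N:7](O)[C:5](O)=[C:3]=[NH:6]`, sit a methylamino group, attached through N4, and an imine nitrogen, N6, which bears one hydrogen; the neighbouring C5 carries a hydroxyl group and a double bond to N7, and N7 in turn bears a hydroxyl group. What changes in this step is this: a nitrogen-nitrogen bond forms, a carbon-nitrogen bond breaks, a carbon-carbon single bond becomes a double bond and a carbon-nitrogen double bond becomes a single bond; the class of this step holds steps that start from one molecule, taken from a public data set and computed anew, that share one pattern of such changes with it. In the steps of one class the same bonds change and the same ones share an atom; the members have at most 9 non-hydrogen atoms.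

The reactant holds no ring as drawn, and N4 and N7 stand three bonds apart along the chain through C3 and C5. Between these atoms the drawing requires four changes. N4-C3 breaks and N4-N7 forms. C5-C3, a single bond in the reactant, is a double bond in the product, and C5-N7, a double bond in the reactant, is a single bond in the product. At the saddle point four of the five labelled atoms form a ring, and the fifth lies outside it. The product `C[NH:4][N:7](O)[C:5](O)=[C:3]=[NH:6]` is likewise drawn without a ring, and its new feature is a nitrogen-nitrogen single bond: N7 now bears N4, C5 and its hydroxyl group, and N4 bears the methyl group, a hydrogen and N7. C3 has two neighbours, C5 and N6, and is drawn with a double bond to each.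

In this class one molecule passes through the saddle point; level, geometries and harmonic frequencies: B3LYP-D3(BJ)/def2-SVP; an ideal gas, 298.15 K, 1 atm; barriers count from the minimum at the reactant end of the path. Three terms lead from the electronic barrier to the free energy of activation: zero-point energy, thermal enthalpy, and minus the temperature times the entropy, each as a change. For this step the calculation gives 90.2 kcal/mol in electronic energy and 89.2 kcal/mol in free energy: its correction is -1.0 kcal/mol. 56 steps of the class are counted: their median correction is -1.5 kcal/mol, and four of five run from -2.5 kcal/mol to -0.6 kcal/mol; this step's correction lies inside that range. For a further step of the class: its electronic barrier less 1.5 kcal/mol, margin 1.0 kcal/mol: enough in at least four of five counted steps. Checked on this step itself: 88.7 kcal/mol from the rule, 89.2 kcal/mol from the calculation, a distance of 0.5 kcal/mol, inside the margin.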